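Start with me at the reactant end of the path, where every bond stands as drawn. Here is the step you have to think through: `COc1ccc([C:4](=[CH2:5])[CH2:6][O:7][S@@:9](C)=O)cc1>>COc1ccc([C:4]([CH2:5][S@:9](C)(=O)=[O:7])=[CH2:6])cc1`. As drawn, from left to right, this step is a [2,3] rearrangement of an allyl sulfinate to an allyl sulfone.

Take the left side of that scheme. A benzene ring with a methoxy group is joined to C4. C4 holds a double bond to the methylene carbon C5 and a single bond to the methylene carbon C6. C6 is bonded to O7, and O7 is bonded to the sulfur atom S9, which also carries a methyl group and a second oxygen. Now take the right side. S9 is bonded to C5, O7 is drawn double to S9, and C6 is a terminal methylene on C4. You can see what has moved: on the left S9 reaches the carbon chain through O7, and on the right it reaches that chain through C5. The chain of C5, C4 and C6 stays connected on both sides. Reading across, C5-S9 forms and C6-O7 breaks. In the same step C4-C6 rises to a double bond, C5-C4 drops to a single bond and O7-S9 rises to a double bond. Count the atoms involved: C5, C4, C6, O7 and S9 make a ring of five at the transition state.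

You will want two conventions in hand for the walk along the path. The level is B3LYP-D3(BJ)/def2-SVP in the gas phase and the energies are given in electronic energy, unless something else is named; a barrier is counted from the minimum at the reactant end of the path. In the same way, by bond order is meant the Wiberg bond order in the IAO basis, by charge the IAO charge.

Where does the transition state lie? The transition state comes at 35% of the stretch of the path in which the bonds change. Put your eye on C5-S9 and C6-O7 at that saddle point: at 35% of the stretch of the path in which the bonds change the electronic energy at B3LYP-D3(BJ)/def2-SVP in the gas phase is 35.4 kcal/mol above the minimum at the reactant end of the path, with C5-S9 at 2.54 Å (bond order 0.23), C6-O7 at 2.07 Å (0.35). How high is that climb, then? The calculation gives a barrier of 35.4 kcal/mol in electronic energy above the minimum at the reactant end of the path at B3LYP-D3(BJ)/def2-SVP in the gas phase. Beside it stands a barrier of 35.4 kcal/mol in electronic energy above the minimum at the reactant end of the path at ωB97M-V/def2-TZVP//B3LYP-D3(BJ)/def2-SVP in the gas phase. How far have C5-S9 and C6-O7 come at that saddle point? The two forming and breaking bonds have made 46% of their change in bond order at the transition state, on average: by that measure (under 40% early, over 60% late) it is central; where it lies on the way, in per cent of the stretch, is another measure.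

Do C5-S9 and C6-O7 change together or one after the other? Along the path C5-S9 lags behind C6-O7. Each bond has its own mark on the way: C6-O7 reaches half of its change at 28% of the stretch of the path in which the bonds change, and C5-S9 reaches half of its change at 54% of that stretch. The path has a single stage.

Now go on along the path and keep reading C5-S9 and C6-O7: at 98% of the stretch of the path in which the bonds change the electronic energy at B3LYP-D3(BJ)/def2-SVP in the gas phase is 14.1 kcal/mol above the minimum at the reactant end of the path, with C5-S9 at 1.96 Å (bond order 0.67), C6-O7 at 2.68 Å (0.02). At 98% of that stretch the path is not yet at its end: the energy there lies 10.4 kcal/mol above the minimum at the product end of the path. This step has a reaction energy of 3.7 kcal/mol in electronic energy between the minima at the two ends of the path at B3LYP-D3(BJ)/def2-SVP in the gas phase. Oxidised sulfur needs a larger basis than def2-SVP. This step's reaction energy is better taken from ωB97M-V/def2-TZVP, which on the same geometries gives -11.8 kcal/mol. In electronic energy the step is therefore downhill, not uphill.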